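The dimethoxyboryl member: `O=c1o[cH:8][c:2](C(F)(F)F)[cH:6][cH:5]1.COB(OC)[C:3]#[CH:9]>>COB(OC)[C:3]1=[CH:9][C@@H:5]2C(=O)O[C@H:8]1[C:2](C(F)(F)F)=[CH:6]2`. The hydrogen member: `O=c1o[cH:8][c:2](C(F)(F)F)[cH:6][cH:5]1.[CH:9]#[CH:3]>>O=C1O[C@@H:8]2[C:2](C(F)(F)F)=[CH:6][C@H:5]1[CH:9]=[CH:3]2`.

As drawn, from left to right, either reaction is a Diels-Alder reaction of a 2-pyrone with an alkyne.

Both members share the same diene partner, a six-membered pyrone ring carrying a trifluoromethyl group: `O=c1[cH:5][cH:6][c:2](C(F)(F)F)[cH:8]o1`. The ring oxygen is flanked by the carbonyl carbon and by C8; C8 is joined to C2, C2 to C6, C6 to C5, and C5 closes the ring at the carbonyl carbon. The trifluoromethyl group stands on C2. The new bonds are also the same in both: C5-C9 forms and C8-C3 forms, with C9 and C3 the two carbons of the alkyne. Other bonds change their drawn order in the same step: C5-C6 and C2-C8 drop to single bonds, C6-C2 rises to a double bond, and C9-C3 drops to a double bond. No bond is drawn as breaking.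

The one group that is changed stands on C3. In the dimethoxyboryl member the alkyne is `[CH:9]#[C:3]B(OC)OC`, with boron bonded directly to C3 and two methoxy groups on boron; in the hydrogen member it is acetylene, `[CH:9]#[CH:3]`, with a hydrogen on C3. C3 is one of the atoms that gains a bond, so the varied group sits directly on a reacting atom. C9 carries hydrogen in both members.

Each product is a bridged bicyclic lactone: a new six-membered carbocycle of C5, C6, C2, C8, C3 and C9, spanned between C5 and C8 by the bridge of ring oxygen and carbonyl carbon. The dimethoxyboryl member gives `COB(OC)C1=C[C@H]2C=C(C(F)(F)F)[C@@H]1OC2=O`, the hydrogen member `O=C1O[C@H]2C=C[C@@H]1C=C2C(F)(F)F`.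

Either member's barrier starts from the separated molecules; both kinds of energy rest on the geometries computed at B3LYP-D3(BJ)/def2-SVP, and the harmonic frequencies are computed there too; the numbers compared are barriers at B3LYP-D3(BJ)/def2-SVP in the gas phase; two barriers that lie 1.0 kcal/mol or less apart count as too close to call; the free energies are for 298.15 K, each molecule taken as an ideal gas at 1 atm; from two separated molecules a barrier in free energy also counts the free motion that is lost when the two move as one at the saddle point, which the electronic energy leaves out.

In electronic energy one finds a barrier of 14.3 kcal/mol for the dimethoxyboryl member and of 18.4 kcal/mol for the hydrogen member, a gap of 4.1 kcal/mol with the dimethoxyboryl member as the lower.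

In free energy the barrier is 29.0 kcal/mol for the dimethoxyboryl member and 29.3 kcal/mol for the hydrogen member; with 0.3 kcal/mol between the two, the barriers are too close to call.

The barriers move by +14.7 kcal/mol for the dimethoxyboryl member and by +10.9 kcal/mol for the hydrogen member between electronic energy and free energy; the hydrogen member's barrier less the dimethoxyboryl member's makes a gap of +4.1 kcal/mol before the change and of +0.3 kcal/mol after, a move of 3.8 kcal/mol.

Over 533 counted pairs, made of 315 reactions of this class, a single barrier moves by a median of 13.3 kcal/mol, the gap of a pair by a median of 0.6 kcal/mol, signs left aside; eight of ten gaps keep within 1.9 kcal/mol; of the 344 pairs whose gap is called in electronic energy, the order is kept in free energy by 265, turned round by 4 and too close to call for 75; this pair is among those counted.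

With a further pair of the class in view, what the gap is in electronic energy serves as the estimate in free energy, and 1.9 kcal/mol is what eight of ten keep within; a single barrier is another matter: its median move, 13.3 kcal/mol, is at least twice the gap's, 0.6 kcal/mol; what is counted is how the change of the kind of energy carries through a pair, not the error of the harmonic treatment.

This pair's gap moves by 3.8 kcal/mol, beyond the 1.9 kcal/mol that eight of ten keep; the pair's order, called in electronic energy, comes too close to call in free energy.

How often such an estimate holds was counted on some computed cases of the class; for further cases it may hold less often.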